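At the reactant end of the path, before any bond has started to change, the whole step lies ahead as one drawn reaction: `CS[C:8]1=[CH:6][C@:11]2(Cl)[C:10](=O)[O:3][C@H:2]1[CH:7]=[CH:5]2>>O=[C:10]=[O:3].CS[c:8]1[cH:2][cH:7][cH:5][c:11](Cl)[cH:6]1`. On the left stands one bicyclic molecule; on the right stand two separate molecules, carbon dioxide and a substituted benzene. The step drawn here, read from left to right, is a retro-Diels-Alder loss of carbon dioxide from the bicyclic adduct of a 2-pyrone and an alkyne. In the reactant, C11 and C2 are the two bridgeheads, and three bridges of two atoms each run between them. One bridge is C6 and C8, joined by a double bond. A second is C5 and C7, also joined by a double bond. The third is C10 and O3, a cyclic ester link in which C10 carries the carbonyl oxygen and O3 is the ring oxygen. Each pair of bridges closes a six-membered ring, and the all-carbon ring of C11, C6, C8, C2, C7 and C5 is the one that passes into the product. C11 bears a chlorine atom and is bonded to the carbonyl carbon C10. C2 bears one hydrogen and is bonded to O3. C8, next to C2, bears the methylthio group through its sulfur atom. C6 stands between C8 and C11 and bears a hydrogen, and C5 and C7 each bear one as well. Two bonds break in this step: C11-C10 and C2-O3. These are the two bonds that tie the third bridge to the bridgeheads, so C10, O3 and the carbonyl oxygen leave as one molecule of carbon dioxide. No bond forms between atoms that were apart in the reactant. In carbon dioxide C10 is doubly bonded to both oxygens, so O3-C10 rises to a double bond. In the all-carbon ring, C11-C5 and C11-C6 gain double-bond character, and so do C7-C2 and C2-C8. The double bonds C5-C7 and C6-C8 become ring bonds of the benzene. In the product, the chlorine atom remains on C11 and the methylthio group on C8, with C6 between them, and C2, C7 and C5 each carry one hydrogen. Counted from the minimum at the reactant end of the path, the energies are electronic, at B3LYP-D3(BJ)/def2-SVP in the gas phase; how far a bond has come is measured by the share made of its change in Wiberg bond order from end to end of the path. 16.0 kcal/mol is the barrier, -56.0 kcal/mol the reaction energy. At the saddle point C11-C10 measures 1.83 Å (bond order 0.57) and C2-O3 measures 1.88 Å (bond order 0.47). The 372 steps of its class, computed alike, have a median of 39% for how far the two breaking bonds have come at the saddle point, and eight of ten lie between 36% and 41%; here it is 41% on the mean: this step lies at the upper edge of that span, within a point of its end. Up to a reaction energy of -53.4 kcal/mol, their median, these steps make up the more downhill half, with saddle points at a median of 39%; the other half at 39%: within a point of each other: in this class the two halves do not part; this step is of the more downhill half. Beside two other classes computed alike, from the most downhill on, each with its median reaction energy and the median of how far the bonds have come at its saddle points: this step's class, 372 steps: -53.4 kcal/mol, 39%; a four-electron ring opening of a 2H-oxete, 237 steps: -27.4 kcal/mol, 49%; a loss of dihydrogen from a five-membered ring (a 1,4-elimination across the ring), 189 steps: +10.5 kcal/mol, 47%. In 0 of every 100 steps of this step's class the bond that stands in C11-C10's place is further along at the saddle point than the one in C2-O3's, in 83 the other way round; in 17 the two are level or no call can be made; for this step no call can be made. Eight of ten or more of the steps of this step's class keep within 3 points of its median; allow for as much on a next step of the class.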